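`c12[n:4][c:3]([c:1](-[c:2]3ccc(c[cH:9]3)Cl)cc2c([nH]c(C(C)(C)C)n1)=O)-[c:5]1[cH:10]cc(c[c:7]1[Cl:6])Cl`

The part that moves is the dichlorophenyl ring, joined through C5 to C3 of the fused bicycle. Here is the whole molecule: `c12[n:4][c:3]([c:1](-[c:2]3ccc(c[cH:9]3)Cl)cc2c([nH]c(C(C)(C)C)n1)=O)-[c:5]1[cH:10]cc(c[c:7]1[Cl:6])Cl` The bicycle also carries a tert-butyl group and a carbonyl on its other ring, but you can leave those aside. Find C3 first, then walk outward. The motion is a biaryl-type turn through the plane. What sits on either side of that bond? Around C5-C3, C1 bears an aryl ring, N4 is bare, C7 bears a chlorine and C10 bears a hydrogen. The source of both geometries and energies is a neural network potential named OrbMol v2.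

A forecaster with only the drawing and the motion began from the contrast at C3, a bare ring nitrogen on the one flank and an aryl-bearing carbon on the other. This passage was judged the gentler route through the plane, since the alternative would have driven chlorine into the neighbouring aryl ring. Chlorine meeting the nitrogen lone pair was expected to cost something in contact and in electrostatic repulsion, though far less than chlorine against a hydrogen on carbon. On the opposite edge, H10 was pictured pressing into C2, and the chlorophenyl ring was expected to turn toward perpendicular, much as in an ortho-terphenyl, while the ipso contact remained. Conjugation regained in the flat form was thought to give back only a little, and the angles at C3 and C5 were allowed to splay, sliding the moving ring toward N4, where there was room. The forecaster then added the costs of both edges, took off some relaxation and added the loss of the favourable twisted geometry. For the start, the ortho chlorine and the adjacent aryl were taken to hold the rings well twisted, softened a little by the open nitrogen side.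

What did the calculation find? In the flat form C7 lines up with N4, and C10 with C1. The twist about C5-C3 is about 70° in the form it leaves, 0° in the transition structure and about 70° in the form it reaches. The torsion angle C7-C5-C3-C1 is 180° in the transition structure. C5-C3 passes from 1.49 Å through 1.51 Å in the transition state to 1.49 Å. The angle C7-C5-C3 is 122° in the form it leaves, 124° at the transition state and 122° in the form it reaches.

And where do the atoms meet? On the edge where C7 faces N4, the closest contact at the saddle point is Cl6···N4 at 2.80 Å. Where C10 passes C1, the nearest approach is H10···C2 at 2.14 Å. C1-C2 turns as well on the way.

Now you hold the geometry, and you can turn to the energy. Counting starts at the starting minimum, in gas-phase electronic energy. The turn carries a 13.2 kcal/mol barrier. One initial conformer stands behind the barrier. Where does the end stand against the start? End minus start comes to 0.0 kcal/mol, and the two count as level. The potential approximates ωB97M-V/def2-TZVPD.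

How did the forecast fare? The guess for the barrier, 8.5 kcal/mol, ended up 4.7 kcal/mol too low. The forecast of 57° for the twist at the start was about 13° too narrow. Keep one limit in view as you leave this molecule. Only this passage was computed, not the one that brings C7 past C1.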